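Pentafluorophenyl member: `c1ccc([C:3]#[N+:4][CH2-:5])cc1.Fc1c(F)c(F)c([C:2]#[CH:1])c(F)c1F>>Fc1c(F)c(F)c([C:2]2=[CH:1][CH2:5][N:4]=[C:3]2c2ccccc2)c(F)c1F`

3-fluorophenyl member: `c1ccc([C:3]#[N+:4][CH2-:5])cc1.Fc1cccc([C:2]#[CH:1])c1>>Fc1cccc([C:2]2=[CH:1][CH2:5][N:4]=[C:3]2c2ccccc2)c1`

One class holds both reactions shown: taken from left to right as drawn, either one is a 1,3-dipolar cycloaddition of a nitrile ylide to an alkyne.

One change separates the two drawings: pentafluorophenyl on C2 in the pentafluorophenyl member, 3-fluorophenyl on C2 in the 3-fluorophenyl member.

Left-hand side: two molecules. One is the nitrile ylide, with a phenyl ring on C3, C3 triple-bonded to N4, and N4 bonded to the methylene carbon C5. It has a formal plus charge on N4 and a formal minus charge on C5. The other is a terminal alkyne: C1 carries the hydrogen, C2 carries the fluorinated ring, and C2-C1 is drawn as a triple bond.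

Right-hand side: one neutral molecule with a ring of five atoms, namely C1, C2, C3, N4 and C5. Two bonds are new: C3-C2 forms and C5-C1 forms. No link between two atoms is gone; what goes is bond multiplicity and charge. C2-C1 drops to a double bond, the carbon-nitrogen triple bond of the ylide is a double bond on the right, and both formal charges have disappeared.

Where the change sits: the fluorinated ring is attached directly to C2 on both sides, so it stands on an atom whose bonds change. The fluorines are further off, on the ring carbons. The pentafluorophenyl member has one on each of the five ring carbons other than the one bonded to C2. The 3-fluorophenyl member has a single one, meta to that carbon.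

The four numbers rest on the structures optimised at B3LYP-D3(BJ)/def2-SVP; one definition serves both members: right-hand side less left-hand side, taken between the separate, relaxed molecules of the two sides; lower means further towards the negative; at 1.0 kcal/mol or less apart, two reaction energies are too close to call; neither the kind of energy nor the medium changes: each number is an electronic reaction energy in the gas phase.

Taken at B3LYP-D3(BJ)/def2-SVP, the reaction energy is -93.1 kcal/mol in the pentafluorophenyl member's case and -91.3 kcal/mol in the 3-fluorophenyl member's; the pentafluorophenyl member's reaction energy is the lower of the two, by 1.8 kcal/mol.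

The reaction energies at ωB97M-V/def2-TZVP are -97.2 kcal/mol (the pentafluorophenyl member) and -95.4 kcal/mol (the 3-fluorophenyl member), so that the pentafluorophenyl member lies 1.8 kcal/mol lower.

Run the 3-fluorophenyl member's reaction forwards and the pentafluorophenyl member's backwards, on paper: the energy of that exchange is the 3-fluorophenyl member's reaction energy less the pentafluorophenyl member's.

The shifts from B3LYP-D3(BJ)/def2-SVP to ωB97M-V/def2-TZVP are -4.1 kcal/mol (the pentafluorophenyl member) and -4.1 kcal/mol (the 3-fluorophenyl member); the difference is +1.8 kcal/mol both times: unchanged to the tenth.

For this class the count runs over 175 pairs, which draw on 187 reactions: a pair's difference changes by a median of 0.3 kcal/mol, against 2.7 kcal/mol for a reaction energy alone, both as sizes; in eight pairs out of ten the change is 0.8 kcal/mol or less; a lower member is named at B3LYP-D3(BJ)/def2-SVP in 99 pairs; at ωB97M-V/def2-TZVP that member stays lower in 86, gives way in none, and the call is too close in 13; that count includes this pair.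

If a further pair from the class is to be judged, the difference at B3LYP-D3(BJ)/def2-SVP serves as the estimate at ωB97M-V/def2-TZVP, to within 0.8 kcal/mol eight times out of ten; the ranking is kept in 86 of 99 ranked pairs; one reaction energy alone shifts by 2.7 kcal/mol in the median, at least double the 0.3 kcal/mol of a difference; the counts compare one setting with the other and give no verdict on either level.

In this pair the difference is the same to the tenth at both settings, within the rule's 0.8 kcal/mol; the pentafluorophenyl member stays the lower member, at B3LYP-D3(BJ)/def2-SVP and at ωB97M-V/def2-TZVP.

How often such an estimate holds was counted on some computed cases of the class; for further cases it may hold less often.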